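`[Rh+2:1]<-1<-2<-3<-4([O:2]C(=[O:6])C)(<-[cH]5[cH]1[cH]2[cH-]4[cH]53)<-[n:5]1c(-c2nccc[cH:3]2)cc(NCC2CC2)nc1N(C)C`

Our organic partner is a pyrimidine, held on Rh1 through the ring nitrogen N5. On the carbon beside N5 sits a pyridine ring; its own nitrogen lies on one side of the link, and C3, carrying H3, lies on the other. Around the pyrimidine we also find a dimethylamino group and a cyclopropylmethylamino group. We put the step on the board: `[Rh+2:1]<-1<-2<-3<-4([O:2]C(=[O:6])C)(<-[cH]5[cH]1[cH]2[cH-]4[cH]53)<-[n:5]1c(-c2nccc[cH:3]2)cc(NCC2CC2)nc1N(C)C>>[Rh+2:1]<-1<-2<-3<-4<-5(<-[O:2]=C([OH:6])C)(<-[cH]6[cH-]4[cH]3[cH]2[cH]61)[c:3]1cccnc1-c1[n:5]5c(nc(NCC2CC2)c1)N(C)C`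

What happens here is a carbon-hydrogen cleavage at rhodium in which a bound carboxylate takes the hydrogen. We want every structure on this board to come from one source. The source of both geometries and energies is OrbMol v2 (a neural network potential). The ligands on Rh1 at the start include cyclopentadienyl and acetate. The acetate holds Rh1 through O2, and O6 is its other oxygen. By the drawing, Rh1-C3 and H3-O6 form, and C3-H3 breaks. At the end, N5 and C3 both hold Rh1 in a chelate ring, and the acetate has become acetic acid, still on the metal through O2. At the start C3 is within reach of Rh1, a contact that is not drawn. The system is a cation with one charge, computed without a counterion.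

Now we ask what the drawing leaves open. How far has C3 moved toward Rh1 at the saddle? Has H3 left C3 early or late, and how far has it come toward O6? Does O2 loosen its hold as O6 takes H3? Does the chelate keep its bite, and how straight is the path of H3?

We take the carbon first. At the transition state Rh1-C3 is 2.20 Å; it is 2.48 Å in the first minimum and 2.01 Å in the second minimum. In the first minimum C3-H3 is 1.08 Å, at the saddle point 1.25 Å. At the saddle point H3-O6 is 1.41 Å, in the second minimum 0.98 Å. At the transition state Rh1-O2 reads 2.08 Å; it is 2.04 Å in the first minimum and 2.16 Å in the second minimum. At the transition state the angle N5-Rh1-C3 is 79°, in the second minimum 80°. The angle O2-Rh1-C3 is 98° at the saddle. The angle C3-H3-O6 is 165° in the transition state.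

We turn to the energies, and we fix the zero. The start is the form with one arm of the carboxylate free, and the cost of getting there from the chelate is not counted. OrbMol v2 was fitted to ωB97M-V/def2-TZVPD, and a small network trained at this level on like steps corrected the electronic energies. The electronic energies contain no zero-point energy, and a hydrogen moves in this step. Energies are gas-phase electronic energy, counted from the first minimum. The path asks for a climb of 5.5 kcal/mol to the saddle point. The path started from a single initial conformer. The end lies 18.1 kcal/mol below the start.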